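`COC(=O)OC[CH2:4][C:9](=O)[N:5]=[N+:2]=[N-:1]`

Question: which bonds change in this step, and what does its barrier come to in two kinds of calculation, set beside the other steps of its class?

The carbonyl carbon C9 bears three groups: a double-bonded oxygen, the methylene carbon C4 and the azide nitrogen N5. N5 is the inner end of the azide chain N5, N2, N1, drawn with double bonds along it, a formal positive charge on N2 and a formal negative charge on N1. C4 carries two hydrogens and is joined to a second methylene carbon, and that carbon bears the oxygen of a methyl carbonate group. The reaction as drawn is `COC(=O)OC[CH2:4][C:9](=O)[N:5]=[N+:2]=[N-:1]>>COC(=O)OC[CH2:4][N:5]=[C:9]=O.[N:2]#[N:1]`. As drawn, from left to right, this step is a Curtius rearrangement.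

The reactant is one acyl azide, and the products are two molecules: the isocyanate `COC(=O)OC[CH2:4][N:5]=[C:9]=O` and dinitrogen `[N:2]#[N:1]`. Two bonds break, C4-C9 and N5-N2, and one bond forms, C4-N5. The alkyl chain passes from C9 to N5, the nitrogen that stood beside that carbon, and N5 gives up its link to N2 in the same step. C9-N5 rises to a double bond, and N2-N1 rises to a triple bond. In the product C4 bears N5, and C9, now with no carbon neighbour, carries double bonds to N5 and to its oxygen at the end of the chain. N2 and N1 leave as a neutral molecule, and the formal charges of the azide chain are gone. The methyl carbonate group and the carbon between it and C4 come through unchanged.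

The geometries come from B3LYP-D3(BJ)/def2-SVP; the barriers, electronic energies in the gas phase, count from the reactant at its lowest located minimum. At B3LYP/def2-SVP this step's barrier is 36.5 kcal/mol, at B3LYP-D3(BJ)/def2-SVP 37.3 kcal/mol: a move by +0.8 kcal/mol. For that change the class's median is +0.3 kcal/mol over 211 steps computed alike; eight of ten lie between -0.2 kcal/mol and +0.6 kcal/mol; this step lies over the upper end of that span. The class's median move, +0.3 kcal/mol, is small: what counts on a next step of this class computed alike is the allowance: the barrier at B3LYP/def2-SVP with the median added came within 0.5 kcal/mol of the barrier at B3LYP-D3(BJ)/def2-SVP in eight of ten or more of these steps. This step's own sum, 36.8 kcal/mol, misses its barrier at B3LYP-D3(BJ)/def2-SVP by 0.5 kcal/mol: within the allowance; that allowance is the span's longer side: a step can lie beyond the nearer end of the span and within the allowance; without the median added the miss is 0.8 kcal/mol; this step is one of the 211 steps counted. On the same geometries the more reliable ωB97M-V/def2-TZVP gives this step a barrier of 28.9 kcal/mol.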